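`CC[C:5]#[N+:2][CH2-:9].C/[CH:7]=[CH:4]\CC#N>>CC[C:5]1=[N:2][CH2:9][C@H:4](CC#N)[C@@H:7]1C`

`CC[C:5]#[N+:2][CH2-:9].C/[CH:7]=[CH:4]\[N+](=O)[O-]>>CC[C:5]1=[N:2][CH2:9][C@H:4]([N+](=O)[O-])[C@@H:7]1C`

Taken from left to right as drawn, each of the two reactions is a 1,3-dipolar cycloaddition of a nitrile ylide to an alkene.

Both members have the same ylide on the left-hand side, with an ethyl group on C5 and the methylene carbon C9 on N2, and in both the second molecule there is an alkene with a methyl group on C7. The right-hand side of each member is a single molecule built on a five-membered ring with one nitrogen atom in it. Two bonds form in both members, C5-C7 and C9-C4, and these join the two molecules of the left-hand side into that ring. The double bond C7-C4 drops to a single bond. The carbon-nitrogen triple bond of the ylide is a double bond on the right-hand side, and the formal charges on N2 and C9 are gone. The one group that is changed stands on C4. In the cyanomethyl member, C4 bears a cyanomethyl group, joined through its methylene carbon, with the cyano group beyond it. In the nitro member, C4 bears a nitro group, joined through its nitrogen. On the left-hand side the group is on an alkene carbon, and on the right-hand side on the ring carbon between C9 and C7: in each member and on each side it sits directly on an atom whose bonds change.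

What is compared throughout is the electronic reaction energy in the gas phase; for both members the reaction energy is taken between the separate, relaxed molecules of the two sides, right-hand side less left-hand side; structures are not part of the comparison: reactants and products are those optimised at B3LYP-D3(BJ)/def2-SVP for both levels; two reaction energies within 1.0 kcal/mol of each other are too close to call; otherwise the more negative one is named as the lower.

The cyanomethyl member has a reaction energy of -63.1 kcal/mol at B3LYP/def2-SVP, the nitro member one of -65.7 kcal/mol: a difference of 2.6 kcal/mol, and the nitro member lies lower.

The reaction energies at B3LYP-D3(BJ)/def2-SVP are -71.8 kcal/mol (the cyanomethyl member) and -73.6 kcal/mol (the nitro member); the two differ by 1.8 kcal/mol, with the nitro member the lower.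

The difference, the nitro member's reaction energy less the cyanomethyl member's, is itself a reaction energy: that of a formal exchange, the nitro member's reaction run forwards and the cyanomethyl member's run backwards.

The shifts from B3LYP/def2-SVP to B3LYP-D3(BJ)/def2-SVP are -8.7 kcal/mol (the cyanomethyl member) and -7.9 kcal/mol (the nitro member): the difference goes from -2.6 kcal/mol to -1.8 kcal/mol, a change of 0.8 kcal/mol.

In this class, where 328 pairs of 315 reactions are counted, a pair's difference changes by a median of 0.7 kcal/mol, against 7.4 kcal/mol for a reaction energy alone, both as sizes; in eight pairs out of ten the change is 1.3 kcal/mol or less; 192 pairs can be ranked at B3LYP/def2-SVP, and at B3LYP-D3(BJ)/def2-SVP the ranking is unchanged in 170, reversed in 2 and lost, as too close, in 20; this pair is one of the pairs counted for the class.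

For a pair of the class that was not counted, take the difference at B3LYP-D3(BJ)/def2-SVP to be its value at B3LYP/def2-SVP: within 1.3 kcal/mol of that value eight times out of ten; of the 192 ranked pairs the ranking survives in 170; for a single reaction energy the median shift is 7.4 kcal/mol: at least twice a difference's 0.7 kcal/mol; whether either level is right in itself, these counts do not say.

The rule, applied to this pair, misses by 0.8 kcal/mol, within the 1.3 kcal/mol allowed; the ranking is the same both times: the nitro member lies lower at B3LYP/def2-SVP and at B3LYP-D3(BJ)/def2-SVP.

How often such an estimate holds was counted on some computed cases of the class; for further cases it may hold less often.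

B3LYP-D3(BJ)/def2-SVP puts the reaction energies too high: on the same geometries ωB97M-V/def2-TZVP gives -78.5 kcal/mol for the cyanomethyl member and -80.8 kcal/mol for the nitro member.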